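`C[SiH:8](C)[CH2:9]/[CH:2]=[CH:5]/c1cccc(C#N)c1>>C[SiH:8](C)[C@@H:5](c1cccc(C#N)c1)[CH:2]=[CH2:9]`

`CC(C)C/[CH:5]=[CH:2]/[CH2:9][SiH:8](C)C>>CC(C)C[C@H:5]([CH:2]=[CH2:9])[SiH:8](C)C`

Each of the two reactions drawn here, read from left to right, is a 1,3-silyl shift of an allylsilane.

The two structures differ at one position, the group on C5: a 3-cyanophenyl ring in the 3-cyanophenyl member, an isobutyl chain in the isobutyl member. Each reactant is an open-chain allylsilane: a silicon atom, Si8, carrying two methyl groups and one hydrogen, is attached to the methylene carbon C9, and C9 is attached to C2, which is joined by a double bond to C5. In both reactions the bond Si8-C5 forms and the bond Si8-C9 breaks, so the silicon passes from one end of the three-carbon unit to the other. C2-C5 drops to a single bond and C9-C2 rises to a double bond. The changed group sits directly on a reacting atom: C5 is the carbon of the new bond to silicon. In the 3-cyanophenyl member C5 is bonded to a carbon of the benzene ring, with the cyano group meta to that carbon; in the isobutyl member C5 is bonded to the methylene carbon of the isobutyl group. Each product has a terminal vinyl group, made up of C2 and C9, on C5, which also carries the silyl group, one hydrogen and the group that varies.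

Either member's barrier starts from the reactant at its lowest located minimum; two barriers that lie 1.0 kcal/mol or less apart count as too close to call; the kind of energy and the medium stay the same throughout: electronic energy, in the gas phase; the energies at both levels rest on the geometries optimised at B3LYP-D3(BJ)/def2-SVP.

For the 3-cyanophenyl member the barrier at B3LYP-D3(BJ)/def2-SVP is 47.2 kcal/mol, for the isobutyl member it is 51.3 kcal/mol; between the two lies a gap of 4.1 kcal/mol, the 3-cyanophenyl member being the lower.

The barriers at ωB97M-V/def2-TZVP are 47.0 kcal/mol for the 3-cyanophenyl member and 48.9 kcal/mol for the isobutyl member: the 3-cyanophenyl member has the lower barrier, by 1.9 kcal/mol.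

The 3-cyanophenyl member's barrier moves by -0.2 kcal/mol from B3LYP-D3(BJ)/def2-SVP to ωB97M-V/def2-TZVP, the isobutyl member's by -2.4 kcal/mol; the isobutyl member's barrier less the 3-cyanophenyl member's makes a gap of +4.1 kcal/mol before the change and of +1.9 kcal/mol after, a move of 2.2 kcal/mol.

Taking the counted pairs of the class together, 245 pairs of 186 reactions, the sizes of the moves have these medians: 0.8 kcal/mol for a barrier, 0.5 kcal/mol for a gap; for eight of ten gaps the move is 1.5 kcal/mol or less; the order that is called at B3LYP-D3(BJ)/def2-SVP, in 158 pairs, stands at ωB97M-V/def2-TZVP in 135, is turned round in none and is too close to call in 23; this pair is one of those counted.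

With a further pair of the class in view, the gap at ωB97M-V/def2-TZVP is estimated as the gap at B3LYP-D3(BJ)/def2-SVP, plus or minus 1.5 kcal/mol in eight cases of ten; the barriers themselves move somewhat further: 0.8 kcal/mol in the median against 0.5 kcal/mol, less than twice as far; how true either level is lies outside these numbers.

With 2.2 kcal/mol, the move of this pair's gap lies beyond the allowance of 1.5 kcal/mol; the 3-cyanophenyl member has the lower barrier at B3LYP-D3(BJ)/def2-SVP and at ωB97M-V/def2-TZVP alike: the order holds.

How often such an estimate holds was counted on some computed cases of the class; for further cases it may hold less often.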